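The bonds to be made and broken can be read off `CC/[CH:7]=[N+:4](/C)[CH2-:9].C1COC([C:8]#[CH:5])O1>>CC[C@@H:7]1[N:4](C)[CH2:9][CH:5]=[C:8]1C1OCCO1`: C7-C8 and C9-C5 form, no bond is drawn as breaking, C7-N4 drops to a single bond, and C8-C5, drawn triple in the alkyne, is a double bond in the product. As drawn, from left to right, this step is a 1,3-dipolar cycloaddition of an azomethine ylide to an alkyne. In the ylide, C7 carries an ethyl group and one hydrogen and is doubly bonded to N4, which has a methyl group and the formal positive charge; C9, a methylene end on N4, has the formal negative charge. In the alkyne, C5 is the terminal carbon with one hydrogen, and C8 is bonded to the carbon of a dioxolane ring that lies between the ring's two oxygens. The product has a new five-membered ring of N4, C7, C8, C5 and C9 and no formal charges: C7 is a stereocentre with an ethyl group and one hydrogen, C8 carries the dioxolane ring, C5 has one hydrogen and C9 two. Counted from the complex of the two partners: electronic energies, gas phase, geometries from B3LYP-D3(BJ)/def2-SVP throughout. At B3LYP-D3(BJ)/def2-SVP this step's barrier is 2.6 kcal/mol, at B3LYP-D3(BJ)/def2-TZVP 3.5 kcal/mol: a move by +0.9 kcal/mol. Computed alike, 37 steps of its class show a median move of +0.7 kcal/mol; the middle eight tenths reach from +0.2 kcal/mol to +1.1 kcal/mol: this step lies inside that span. Take what B3LYP-D3(BJ)/def2-SVP gives for the barrier of a next step computed alike, add the class's median, and the result estimates the B3LYP-D3(BJ)/def2-TZVP barrier within an allowance of 0.5 kcal/mol: eight of ten or more of the counted steps lay inside. This step's own barriers, 2.6 kcal/mol at B3LYP-D3(BJ)/def2-SVP and 3.5 kcal/mol at B3LYP-D3(BJ)/def2-TZVP, differ by 0.9 kcal/mol; once the median is added the distance is 0.2 kcal/mol (the sum: 3.3 kcal/mol): within the allowance. This step belongs to the 37 steps counted.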